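Start with what you can read off the drawing: `CS(=O)(=O)[C:5]([CH:8]=[CH2:6])=[CH2:7]` and `CC/[CH:3]=[N:9]/C`. What sits where? In the first molecule, C5 carries the methylsulfonyl group. C5 is double-bonded to the methylene end C7 and single-bonded to C8, and C8 is double-bonded to the other methylene end, C6. So one diene end stands right next to the sulfonyl-bearing carbon, and the other stands one carbon further off. In the second molecule, C3 and N9 are joined by a double bond, C3 carries the ethyl group and N9 carries a methyl group.

Where is the fork? The two ends of the imine can meet the two ends of the diene in two ways. The para pairing is `CS(=O)(=O)[C:5]([CH:8]=[CH2:6])=[CH2:7].CC/[CH:3]=[N:9]/C>>CC[C@@H:3]1[CH2:6][CH:8]=[C:5](S(C)(=O)=O)[CH2:7][N:9]1C`, where C6-C3 and C7-N9 form. The meta pairing is `CS(=O)(=O)[C:5]([CH:8]=[CH2:6])=[CH2:7].CC/[CH:3]=[N:9]/C>>CC[C@H:3]1[CH2:7][C:5](S(C)(=O)=O)=[CH:8][CH2:6][N:9]1C`, where C7-C3 and C6-N9 form. Either way, two bonds form and the product is a ring of six atoms containing N9. C5-C8 rises to a double bond, while C7-C5, C8-C6 and C3-N9 drop to single bonds. Each pairing comes in two shapes, endo and exo, named by the ethyl group, and that gives you four paths.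

What would you guess from the structures alone? The forecaster reasoned that the sulfonyl group would pull electron density out of the diene. It reasoned that the nitrogen lone pair would be the nucleophilic site and that C3 would be the electrophilic site. The forecaster argued that C7 should be the most electrophilic end because attack there would leave negative charge on the carbon bearing the sulfonyl group. The para pairing would then match nitrogen with that end, while the meta pairing would fight the polarization of both partners. The forecaster expected that both para paths would lie below both meta paths. It reasoned that exo would keep the ethyl group away from the diene backbone and the sulfonyl group, and it expected exo to lie below endo within each pair.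

Energies are given in electronic energy at ωB97M-V/def2-TZVP//B3LYP-D3(BJ)/def2-SVP in the gas phase and a barrier is counted from the separated molecules, unless something else is named. Now the four barriers: the blind forecast that the barriers would rise in the order the exo para path, the endo para path, the exo meta path and the endo meta path holds as far as the calculation tells them apart: in rising order of the barrier in electronic energy above the separated molecules at ωB97M-V/def2-TZVP//B3LYP-D3(BJ)/def2-SVP in the gas phase: the endo para path, 11.9 kcal/mol, and the exo para path, 12.8 kcal/mol, about the same; the exo meta path, 19.8 kcal/mol; the endo meta path, 22.2 kcal/mol.

What do the saddle points look like? Bond orders are Wiberg bond orders in the IAO basis, at B3LYP-D3(BJ)/def2-SVP. Take the endo meta path, where the optimised structure has 2.27 Å for C7-C3 and 2.00 Å for C6-N9 at the transition state of the endo meta path. C7-C3 has covered 34% of the way to its product bond order, and C6-N9 has covered 46% of the way to its product bond order. Go to the endo para path and you find 3.95 Å for C6-C3 and 1.71 Å for C7-N9 at the transition state of the endo para path. C6-C3 has covered 0% of the way to its product bond order, and C7-N9 has covered 63% of the way to its product bond order. The exo para path comes to 2.97 Å for C6-C3 and 1.87 Å for C7-N9 at the transition state of the exo para path. C6-C3 has covered 10% of the way to its product bond order, and C7-N9 has covered 50% of the way to its product bond order. On the exo meta path, the calculation has 2.43 Å for C7-C3 and 1.96 Å for C6-N9 at the transition state of the exo meta path. C7-C3 has covered 26% of the way to its product bond order, and C6-N9 has covered 46% of the way to its product bond order.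

How do the barriers stand against each other? Begin with the para pair. The barrier in electronic energy above the separated molecules at ωB97M-V/def2-TZVP//B3LYP-D3(BJ)/def2-SVP in the gas phase of the exo para path and that of the endo para path lie 0.9 kcal/mol apart, which counts as about the same. For this pair, the endo para path and the exo para path lie too close to name a winner. Now bring in the meta paths. The barrier in electronic energy above the separated molecules at ωB97M-V/def2-TZVP//B3LYP-D3(BJ)/def2-SVP in the gas phase of the exo meta path lies 7.9 kcal/mol above that of the endo para path. Next, the barrier in electronic energy above the separated molecules at ωB97M-V/def2-TZVP//B3LYP-D3(BJ)/def2-SVP in the gas phase of the endo meta path lies 10.3 kcal/mol above that of the endo para path. Across the series you have a range of 10.3 kcal/mol between the lowest and the highest value of the barrier in electronic energy above the separated molecules at ωB97M-V/def2-TZVP//B3LYP-D3(BJ)/def2-SVP in the gas phase in the series.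

Which forming bond is further along at each saddle point? At the transition state of the endo para path, C7-N9 is further along than C6-C3. Likewise, at the transition state of the exo para path, C6-C3 is less advanced than C7-N9. And at the transition state of the exo meta path, C6-N9 is further along than C7-C3. Where on the path do these saddle points stand? The transition state is early in all four paths.

Finally, look at the products. In rising order of the reaction energy in electronic energy between the separate, relaxed molecules of the two sides at ωB97M-V/def2-TZVP//B3LYP-D3(BJ)/def2-SVP in the gas phase: the endo meta path, -36.8 kcal/mol, and the exo meta path, -36.7 kcal/mol, and the endo para path, -36.6 kcal/mol, and the exo para path, -36.6 kcal/mol, about the same.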